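In the reaction `C=[C:1](N=C=O)[N+:2]#[C-:9]>>C=[C:1](N=C=O)[C:9]#[N:2]`, the reacting carbon C1 carries a methylene end through a double bond, and its two other groups, an isocyanate group and an isocyano group, are both attached through nitrogen. The bonds that change in this step: a carbon-carbon bond forms and a carbon-nitrogen bond breaks; the members of its class, steps that start from one molecule, drawn from a public data set and recomputed here, share this pattern. The sorting looks at the changing bonds and at which of them share an atom, at nothing beyond in the molecule; the members hold up to 10 non-hydrogen atoms. The reactant is an alkene with both nitrogen groups on the same carbon, and its methylene carbon bears two hydrogens. The isocyano group is written with a triple bond between N2 and C9, a formal positive charge on N2 and a formal negative charge on C9. N2 is bonded to C1 and to C9, whereas C9, the terminal atom of the group, is bonded to N2 alone and bears no hydrogen. The isocyanate group is joined to C1 through its own nitrogen, which is double-bonded to a carbon that is in turn double-bonded to oxygen. Neither molecule contains a ring. In the step, C1-N2 breaks and C1-C9 forms, a shift of C1 from one end of the isocyano group to the other. New in the product is the C1-C9 bond: C1 now bears a cyano group through C9, N2 is the terminal atom, bonded to C9 alone, and the formal charges are gone. Electronic energies in the gas phase, barriers from the minimum at the reactant end of the path; both levels on geometries from B3LYP-D3(BJ)/def2-SVP. This step's barrier is 39.5 kcal/mol at B3LYP-D3(BJ)/def2-SVP and 34.7 kcal/mol at ωB97M-V/def2-TZVP: it moves by -4.8 kcal/mol. In its class, 155 steps computed alike, the same change comes to +0.3 kcal/mol in the median and to between -5.1 kcal/mol and +6.3 kcal/mol in eight of ten: this step lies inside that span. A small median move, +0.3 kcal/mol: the allowance is what to mind; the barrier at ωB97M-V/def2-TZVP of a next step computed alike is estimated by its barrier at B3LYP-D3(BJ)/def2-SVP with the class's median added, give or take 6.0 kcal/mol: eight of ten or more of the counted steps lay inside. If nothing is added, this step's barrier at B3LYP-D3(BJ)/def2-SVP is 4.8 kcal/mol off the one at ωB97M-V/def2-TZVP; with the median added the sum reads 39.8 kcal/mol and misses by 5.1 kcal/mol: within the allowance; for this one step adding the median widens the miss. This step is one of the 155 steps counted.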